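Start with the phenyl member, `C[c:2]1[n:7][n:5][n:6](-c2cccc(-c3ccccc3)c2)[n:1]1`, and look at what hangs on the five-membered ring. The ring has four nitrogens and one carbon. The carbon, C2, carries a methyl group. N6 carries an aryl ring, while N1, N5 and N7 carry nothing. That aryl ring has a second phenyl ring at its meta position, counted from N6. The propanoyl member, `CCC(=O)c1cccc(-n2nnc(C)n2)c1`, is the same molecule with a propanoyl group in that meta place. Nothing else is changed.

The step is the loss of dinitrogen, drawn for the phenyl member as `C[c:2]1[n:7][n:5][n:6](-c2cccc(-c3ccccc3)c2)[n:1]1>>C[C:2]#[N+:1][N-:6]c1cccc(-c2ccccc2)c1.[N:7]#[N:5]`. C2-N7 and N6-N5 break, N5 and N7 leave as dinitrogen, and C2, N1 and N6 remain as a chain joined to the aryl ring through N6. The changed group stands on no atom that gains or loses a bond, and next to none of them: the aryl ring lies between it and N6.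

What should a group in that place do? The forecaster reasoned that N6 would take up negative charge as the ring bonds loosen. It reasoned that a group pulling electrons out of the aryl ring should ease that charge and bring the barrier down. The forecaster judged the propanoyl group a clear acceptor from the meta position and the phenyl group close to neutral. It expected the propanoyl member to have the lower barrier, and it guessed a figure for the gap between the two members.

Barriers are counted from the minimum at the reactant end of the path; unless something else is named they are given in electronic energy, in the gas phase, at ωB97M-V/def2-TZVP//B3LYP-D3(BJ)/def2-SVP. The blind forecast that the propanoyl member would have the lower barrier holds: the barrier in electronic energy above the minimum at the reactant end of the path at ωB97M-V/def2-TZVP//B3LYP-D3(BJ)/def2-SVP in the gas phase for the phenyl member, 46.7 kcal/mol, is higher than that for the propanoyl member, 45.6 kcal/mol. For the size of the difference, the blind forecast of 1.2 kcal/mol for the gap by which the propanoyl member would lie below the other, both barriers taken in electronic energy above the minimum at the reactant end of the path at ωB97M-V/def2-TZVP//B3LYP-D3(BJ)/def2-SVP in the gas phase, came out 0.1 kcal/mol too large, which counts as a hit. In the calculation, the barrier in electronic energy above the minimum at the reactant end of the path at ωB97M-V/def2-TZVP//B3LYP-D3(BJ)/def2-SVP in the gas phase of the phenyl member lies 1.1 kcal/mol above that of the propanoyl member.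

Now to the transition state of each member, and the two bonds that break there. N6-N5 breaks at the nitrogen that carries the aryl ring, the atom nearest the changed group. C2-N7 breaks across the ring, at the carbon with the methyl group. Bond orders are Wiberg bond orders in the IAO basis, at B3LYP-D3(BJ)/def2-SVP. Setting the two structures side by side, the two members are about the same in the C2-N7 distance, the N6-N5 distance, the mean share of their change in bond order that the two breaking bonds have made and the synchronicity, all at the transition state. As for the place of the saddle point on the path, the transition state is late in both members.

Next comes the end of the step, with dinitrogen gone and the open chain left on the aryl ring. The reaction energy in electronic energy between the minima at the two ends of the path at ωB97M-V/def2-TZVP//B3LYP-D3(BJ)/def2-SVP in the gas phase for the phenyl member, 20.1 kcal/mol, is higher than that for the propanoyl member, 18.4 kcal/mol.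

The calculation also has a second pair of barriers. The phenyl member shows a barrier for the phenyl member of 39.2 kcal/mol in electronic energy above the minimum at the reactant end of the path at B3LYP-D3(BJ)/def2-SVP in the gas phase. The propanoyl member shows a barrier for the propanoyl member of 38.2 kcal/mol in electronic energy above the minimum at the reactant end of the path at B3LYP-D3(BJ)/def2-SVP in the gas phase.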